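`C[Si](C)(C)[C@H:6]1[C:1](=O)[CH:5]=[C:2]1c1ncco1>>C[Si](C)(C)/[CH:6]=[C:2](\c1ncco1)[CH:5]=[C:1]=O`

`C[Si](C)(C)[C@@H:6]1[C:1](=O)[CH:5]=[C:2]1c1ccccn1>>C[Si](C)(C)/[CH:6]=[C:2](\c1ccccn1)[CH:5]=[C:1]=O`

One class holds both reactions shown: taken from left to right as drawn, either one is an electrocyclic ring opening of a cyclobutenone to a vinylketene.

The single change between the two reactions is the group on C2: the oxazol-2-yl member carries an oxazol-2-yl ring there, a five-membered ring with one oxygen and one nitrogen, and the 2-pyridyl member carries a 2-pyridyl ring, a six-membered ring with one nitrogen. In both members the left-hand side is a cyclobutenone, a ring of four carbon atoms that holds a ketone carbon and a double bond. Around that ring, C1 is the ketone carbon, C5 the carbon with one hydrogen, C2 the carbon with the varied group, and C6 the carbon with the trimethylsilyl group and one hydrogen; the ring double bond joins C5 and C2. The right-hand side is an open chain running from C6 through C2 and C5 to C1, with oxygen at its end. C1-C6 breaks, and the ring is gone. No pair of atoms that is unbonded on the left is bonded on the right. C2-C6 rises to a double bond, C1-C5 rises to a double bond, and C5-C2 drops to a single bond; C1 is now the ketene carbon, with double bonds to C5 and to oxygen. The varied group is bound on both sides directly to C2, an atom whose bonds change: on the left a ring carbon between C5 and C6, on the right a chain carbon double-bonded to C6 and single-bonded to C5. It has no bond to C1 on either side.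

Structures are not part of the comparison: reactants and products are those optimised at B3LYP-D3(BJ)/def2-SVP for both levels; a difference of 1.0 kcal/mol or less is too close to call; above that, the lower reaction energy is the more negative or less positive one; the reaction energies compared are electronic ones, for the gas phase; one definition serves both members: right-hand side less left-hand side, taken between the reactant and the product, each at its lowest located minimum. For the reaction energy at B3LYP-D3(BJ)/def2-SVP the calculation returns -1.5 kcal/mol for the oxazol-2-yl member and 0.8 kcal/mol for the 2-pyridyl member, so that the oxazol-2-yl member lies 2.3 kcal/mol lower. At ωB97M-V/def2-TZVP the reaction energy of the oxazol-2-yl member is 0.4 kcal/mol and that of the 2-pyridyl member 2.1 kcal/mol: the oxazol-2-yl member is lower in reaction energy by 1.7 kcal/mol. On paper, the 2-pyridyl member's reaction forwards and the oxazol-2-yl member's backwards add up to an exchange, whose energy is the 2-pyridyl member's reaction energy less the oxazol-2-yl member's. The step from B3LYP-D3(BJ)/def2-SVP to ωB97M-V/def2-TZVP changes the reaction energy of the oxazol-2-yl member by +1.9 kcal/mol and that of the 2-pyridyl member by +1.3 kcal/mol; with its sign, the difference is +2.3 kcal/mol before and +1.7 kcal/mol after the change, 0.6 kcal/mol apart. For this class the count runs over 350 pairs, which draw on 307 reactions: this change of level shifts a reaction energy by 2.2 kcal/mol and the difference within a pair by 0.8 kcal/mol, median sizes; in eight pairs out of ten the difference changes by at most 1.4 kcal/mol; a lower member is named at B3LYP-D3(BJ)/def2-SVP in 259 pairs; at ωB97M-V/def2-TZVP that member stays lower in 214, gives way in none, and the call is too close in 45; the pairs counted for the class include this pair. In the case of one more pair from this class, estimate the difference at ωB97M-V/def2-TZVP by the one at B3LYP-D3(BJ)/def2-SVP; eight times out of ten the two lie within 1.4 kcal/mol; in 214 of the 259 ranked pairs the lower member stays the same; a difference changes by 0.8 kcal/mol in the median, a reaction energy on its own shifts by 2.2 kcal/mol: at least twice as much; the counts compare one setting with the other and give no verdict on either level. In this pair the difference changes by 0.6 kcal/mol, within the rule's 1.4 kcal/mol; at B3LYP-D3(BJ)/def2-SVP as at ωB97M-V/def2-TZVP, the lower reaction energy belongs to the oxazol-2-yl member.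

How often such an estimate holds was counted on some computed cases of the class; for further cases it may hold less often.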